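Let us draw the step on the board: `COc1cccc([N:1]=[N+:8]=[N-:3])c1.C[C:6]#[C:7]Br>>COc1cccc(-[n:1]2[n:8][n:3][c:6](C)[c:7]2Br)c1`. N1 carries the aryl ring with its methoxy group, N8 stands in the middle of the azide chain, and N3 is the free end of that chain. On the alkyne, C7 bears the bromine and C6 bears the methyl group. Two bonds form, N1-C7 and N3-C6, and they close a five-membered ring of N1, N8, N3, C6 and C7.

The step drawn here, read from left to right, is a 1,3-dipolar cycloaddition of an azide to an alkyne.

How high is the barrier of this step? And when somebody quotes that barrier, which kind of energy and which starting point do they mean? We begin from one convention: what follows is electronic energy at ωB97M-V/def2-TZVP on geometries from B3LYP-D3(BJ)/def2-SVP in the gas phase wherever nothing else is named, with each barrier counted from the separated molecules. The step faces a 21.3 kcal/mol barrier in electronic energy above the separated molecules at ωB97M-V/def2-TZVP//B3LYP-D3(BJ)/def2-SVP in the gas phase.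

Now we go through the kinds of energy. Zero-point energy is the vibrational energy that a molecule keeps even in its lowest quantum state. Including that term, we arrive at a 21.9 kcal/mol barrier in electronic energy with zero-point energy above the separated molecules at ωB97M-V/def2-TZVP//B3LYP-D3(BJ)/def2-SVP in the gas phase. Enthalpy comes next, with a 21.6 kcal/mol barrier in enthalpy above the separated molecules at ωB97M-V/def2-TZVP//B3LYP-D3(BJ)/def2-SVP in the gas phase. Free energy then brings us to a 33.2 kcal/mol barrier in free energy (harmonic, 1 atm) above the separated molecules at ωB97M-V/def2-TZVP//B3LYP-D3(BJ)/def2-SVP in the gas phase. Going from electronic energy to free energy (harmonic, 1 atm) at B3LYP-D3(BJ)/def2-SVP in the gas phase raises the barrier, counted from the separated molecules, by 11.9 kcal/mol. Treating the low modes after Grimme, we write down a 34.4 kcal/mol barrier in free energy (low modes after Grimme, 1 atm) above the separated molecules at ωB97M-V/def2-TZVP//B3LYP-D3(BJ)/def2-SVP in the gas phase. Then comes the standard state, where the board carries a 31.3 kcal/mol barrier in free energy (harmonic, 1 M) above the separated molecules at ωB97M-V/def2-TZVP//B3LYP-D3(BJ)/def2-SVP in the gas phase and a 32.5 kcal/mol barrier in free energy (low modes after Grimme, 1 M) above the separated molecules at ωB97M-V/def2-TZVP//B3LYP-D3(BJ)/def2-SVP in the gas phase.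

From where do we count? The same saddle point also stands at a 25.7 kcal/mol barrier in electronic energy above the complex of the two partners at ωB97M-V/def2-TZVP//B3LYP-D3(BJ)/def2-SVP in the gas phase. The free-energy count gives a 28.5 kcal/mol barrier in free energy (harmonic, 1 atm) above the complex of the two partners at ωB97M-V/def2-TZVP//B3LYP-D3(BJ)/def2-SVP in the gas phase. How far apart do the two zeros lie? Counted from the complex of the two partners the barrier in electronic energy at B3LYP-D3(BJ)/def2-SVP in the gas phase is 6.2 kcal/mol higher than counted from the separated molecules. The depth of the complex is no sharp number here: in a double-zeta basis close partners borrow each other's basis functions, and that lowers both the complex and the transition state by a few kcal/mol against the separated molecules.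

Where does the step lead? The step closes with a reaction energy of -64.4 kcal/mol in electronic energy between the minima at the two ends of the path at B3LYP-D3(BJ)/def2-SVP in the gas phase. We end on a reaction energy of -67.8 kcal/mol in electronic energy between the minima at the two ends of the path at ωB97M-V/def2-TZVP//B3LYP-D3(BJ)/def2-SVP in the gas phase.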